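In `C[C:4]1(C)[C:8](=O)[NH:3][CH2:7]1` the reacting atoms are the four members of the lactam ring. C4 is a quaternary carbon that carries two methyl groups and is bonded to the methylene carbon C7 and to the carbonyl carbon C8. C8 bears the oxygen and is joined to N3, which holds one hydrogen and is bonded in turn to C7. The products are `[CH2:7]=[C:4](C)C` and `[NH:3]=[C:8]=O`, so two opposite ring bonds have to go. C4-C8 breaks and C7-N3 breaks. The two ring bonds that remain are kept, one in each fragment. C4-C7 rises to a double bond in the alkene, and N3-C8 rises to a double bond in the second fragment. At the saddle point the reacting atoms form a ring of four atoms.

The structures tell which bonds change; they are silent on the height of the climb. How high is the barrier of this cleavage, and how does that number move when another level is applied to the same stationary points? The geometries of the saddle point and of the minima on both sides were optimised at B3LYP-D3(BJ)/def2-SVP in the gas phase, and the other levels are single points on them. As to convention, barriers are counted from the minimum at the reactant end of the path; unless something else is named they are given in electronic energy, in the gas phase, at B3LYP-D3(BJ)/def2-SVP.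

For the cleavage of the ring the calculation gives a 53.4 kcal/mol barrier in electronic energy above the minimum at the reactant end of the path at B3LYP-D3(BJ)/def2-SVP in the gas phase. The products lie at a 10.0 kcal/mol reaction energy in electronic energy between the minima at the two ends of the path at B3LYP-D3(BJ)/def2-SVP in the gas phase.

What does the next level in the series return? There the calculation gives a 56.0 kcal/mol barrier in electronic energy above the minimum at the reactant end of the path at M06-2X/def2-TZVP//B3LYP-D3(BJ)/def2-SVP in the gas phase. Against the geometry's own level, in electronic energy in the gas phase, the change from B3LYP-D3(BJ)/def2-SVP to M06-2X/def2-TZVP//B3LYP-D3(BJ)/def2-SVP raises the barrier, counted from the minimum at the reactant end of the path, by 2.7 kcal/mol. For the two ends of the path the calculation gives an 8.4 kcal/mol reaction energy in electronic energy between the minima at the two ends of the path at M06-2X/def2-TZVP//B3LYP-D3(BJ)/def2-SVP in the gas phase.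

The third level is treated in the same way. Here the calculation gives a 55.8 kcal/mol barrier in electronic energy above the minimum at the reactant end of the path at ωB97M-V/def2-TZVP//B3LYP-D3(BJ)/def2-SVP in the gas phase, and for the ends of the path a 9.9 kcal/mol reaction energy in electronic energy between the minima at the two ends of the path at ωB97M-V/def2-TZVP//B3LYP-D3(BJ)/def2-SVP in the gas phase. For this one saddle point, in electronic energy in the gas phase, the change from B3LYP-D3(BJ)/def2-SVP to ωB97M-V/def2-TZVP//B3LYP-D3(BJ)/def2-SVP raises the barrier, counted from the minimum at the reactant end of the path, by 2.5 kcal/mol.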